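Start at the reactant end of the path, with the two molecules as they are drawn, and read the whole step from left to right: `CCC[C:1]#[N+:9][CH2-:3].C[N:6]=[CH2:4]>>CCC[C:1]1=[N:9][CH2:3][N:6](C)[CH2:4]1`. Take the left-hand molecule, `CCC[C:1]#[N+:9][CH2-:3]`, atom by atom. C1 carries a propyl group and is joined to N9 by a triple bond. N9 has the positive formal charge and is also joined to C3, a methylene end with the negative formal charge. So you have a chain of three heavy atoms, C1, N9 and C3, and the two formal charges sit on N9 and C3. Now the other molecule, `C[N:6]=[CH2:4]`. C4 is a methylene end, double-bonded to N6, and N6 carries a methyl group. The step drawn here, read from left to right, is a 1,3-dipolar cycloaddition of a nitrile ylide to an imine.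

Next hold the two sides of the drawing against each other. On the right, in `CCC[C:1]1=[N:9][CH2:3][N:6](C)[CH2:4]1`, C1 is bonded to C4 and C3 is bonded to N6. Those are the two new bonds: C1-C4 forms and C3-N6 forms. C4-N6 drops to a single bond, and C1-N9 drops from a triple to a double bond. The propyl group stays on C1 and the methyl group stays on N6. N9 takes part in neither new bond, and it now stands between C1 and C3, while N6 stands between C3 and C4. The product `CCCC1=NCN(C)C1` holds a five-membered ring.

Two conventions, and then you can walk along the path. Here the level is B3LYP-D3(BJ)/def2-SVP in the gas phase, energies are told in electronic energy and a barrier is measured from the complex of the two partners, save where something else is named. The charges are IAO charges and the bond orders are of Wiberg's kind, in the IAO basis.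

Keep your eye on C1 with C4, and on C3 with N6. 1% into the stretch of the path in which the bonds change, the electronic energy at B3LYP-D3(BJ)/def2-SVP in the gas phase stands at 3.8 kcal/mol above the complex of the two partners; C1-C4 is 2.74 Å long (bond order 0.07), C3-N6 is 2.97 Å long (0.04).

How high is the climb? The calculation gives an 8.3 kcal/mol barrier at B3LYP-D3(BJ)/def2-SVP in the gas phase, in electronic energy, above the complex of the two partners. Right beside it stands a 9.1 kcal/mol barrier at ωB97M-V/def2-TZVP//B3LYP-D3(BJ)/def2-SVP in the gas phase, in electronic energy, above the complex of the two partners. Where does the transition state lie? The transition state lies at 45% of the stretch of the path in which the bonds change. And how far have C1-C4 and C3-N6 come there? Early or late is judged here by the bond orders: on average the two forming bonds have come 26% of their way at the transition state (early under 40%, late over 60%), which makes it early; the place on the way, in per cent of the stretch, is a second measure.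

The path has a single stage. Do C1-C4 and C3-N6 change one after the other, or together? Along the path C1-C4 and C3-N6 change together. At which point of the stretch is each of them half changed? C1-C4 is half changed at 59% of the stretch of the path in which the bonds change, and C3-N6 is half changed at 63% of that stretch.

Now return to C1 with C4 and to C3 with N6 for one more look. 77% into the stretch of the path in which the bonds change, the electronic energy at B3LYP-D3(BJ)/def2-SVP in the gas phase stands at 11.8 kcal/mol below the complex of the two partners; C1-C4 is 1.93 Å long (bond order 0.75), C3-N6 is 1.91 Å long (0.72). At 77% of that stretch the path is not yet at its end: the energy there lies 47.2 kcal/mol above the minimum at the product end of the path. For the step you get a reaction energy of -59.0 kcal/mol at B3LYP-D3(BJ)/def2-SVP in the gas phase, in electronic energy, between the minima at the two ends of the path. On the same geometries the more reliable ωB97M-V/def2-TZVP gives this step a reaction energy of -66.0 kcal/mol.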